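`N#CC[C:4](CC#N)=[C:8]=O.C[C:2]#[CH:6]`

The bonds to make are C4-C6 and C8-C2, and the reaction that calls for them is this one: `N#CC[C:4](CC#N)=[C:8]=O.C[C:2]#[CH:6]>>C[C:2]1=[CH:6][C:4](CC#N)(CC#N)[C:8]1=O`. As drawn, from left to right, this step is a [2+2] cycloaddition of a ketene with an alkyne to a cyclobutenone.

The ketene is `N#CC[C:4](CC#N)=[C:8]=O`. Its two cumulated double bonds run from C4 through C8 to the oxygen, and C8 bears that oxygen and nothing else beyond C4. C4 is the substituted end of the ketene: it bears two cyanomethyl groups, each a methylene carbon with a cyano group on it. The two groups on C4 are the same, and no bond inside them changes anywhere in this step.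

The alkyne is `C[C:2]#[CH:6]`, which is propyne. C2 bears a methyl group and C6 bears a hydrogen, so the triple bond C2-C6 has one end with a carbon substituent and one end with a hydrogen. The labels say how the two molecules pair up: C6, the carbon with the hydrogen, is joined to C4, the carbon with the two cyanomethyl groups, and C2, the carbon with the methyl group, is joined to the carbonyl carbon C8.

C4-C8 drops to a single bond, and C2-C6 drops to a double bond. No atom is lost and no hydrogen changes its place, so the product holds every atom of both molecules.

The product is `C[C:2]1=[CH:6][C:4](CC#N)(CC#N)[C:8]1=O`, and what is new in it is a four-membered ring. Around that ring, C8 is a ketone carbon, C4 is a saturated carbon with both cyanomethyl groups, and C2 and C6 keep the methyl group and the hydrogen across the ring's double bond.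

On geometries from B3LYP-D3(BJ)/def2-SVP throughout: electronic energies in the gas phase, with barriers from the separated molecules. The barrier of this step: 18.7 kcal/mol at B3LYP-D3(BJ)/def2-SVP; 21.8 kcal/mol at B3LYP-D3(BJ)/def2-TZVP; the move, +3.1 kcal/mol. The class's own record, 70 steps computed alike: a median move of +2.9 kcal/mol, eight of ten from +2.0 kcal/mol to +3.8 kcal/mol: this step lies inside that span. Add the class's median to a barrier at B3LYP-D3(BJ)/def2-SVP: in eight of ten or more of these steps the sum lay within 0.9 kcal/mol of the barrier at B3LYP-D3(BJ)/def2-TZVP; on a next step of the class allow for as much. On this step itself 18.7 kcal/mol with the median added gives 21.6 kcal/mol, 0.2 kcal/mol from the 21.8 kcal/mol at B3LYP-D3(BJ)/def2-TZVP: within that allowance; with nothing added the two barriers lie 3.1 kcal/mol apart; this step is itself among the 70 steps counted.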